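How high is the barrier when this ruthenium hydride meets this ketone? We turn to the board and draw the pair, a thienyl chromanone beside a ruthenium hydride: `c1csc([C@@H]2C[C:6](=[O:4])c3ccccc3O2)c1.[RuH:3]<-1<-2<-3<-4<-5<-6([N](S(C)(=O)=O)CC[NH2:1]6)<-[cH]6[cH]1[cH]2[cH]5[cH]3[cH]46>>c1csc([C@@H]2C[C@@H:6]([OH:4])c3ccccc3O2)c1.[Ru:3]1<-2<-3<-4<-5<-6([NH:1]CC[N]1S(=O)(=O)C)<-[cH]1[cH]2[cH]3[cH]4[cH]5[cH]61`. At the start Ru3 holds benzene and a mesylated ethylenediamine. We find H3 on Ru3, and N1 of that diamine carries H1, while the mesyl group sits on the other nitrogen. On the ketone, C6 carries O4 and belongs to a ring fused to a benzene ring, and a thienyl group hangs on the ring carbon beside the ring oxygen. The drawing shows a transfer of two hydrogens, one from ruthenium and one from nitrogen, to a carbonyl group. As the drawing has it, C6-H3 and O4-H1 form, and Ru3-H3 and N1-H1 break. A neural network potential named OrbMol v2 provided both energies and geometries. The two molecules lie together as a single complex at the start and at the end.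

The forecaster had the structures, the type of step, the method and a remark on the start, but no number. The forecaster read a concerted outer-sphere delivery, with H3 going as a hydride to C6 while the acidic H1 went as a proton to O4. It reasoned that the mesyl group drew electron density from the metal, which made the hydride somewhat less eager but made H1 more acidic and the amido form more stable. It judged that the aromatic ring on C6 could sit over the benzene in a soft attractive contact, that conjugation with the fused aryl ring made C6 a rather poor electrophile, and that the remote thienyl group mattered little. It expected a modest barrier in the gas phase, as the hydrogen-bonded starting complex was already organised and the hydrogen bond from N1-H1 to O4 took up the charge separation, with the proton lagging behind the hydride. It reasoned that the unsaturated metal amide cost more than the new bonds repaid, and it committed to a slightly uphill step. At the saddle point it pictured Ru3-H3 stretched only a little and C6-H3 still long.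

Now we set that forecast beside the calculation. OrbMol v2 aims to copy ωB97M-V/def2-TZVPD, and a small network taught at this level on similar steps corrected its electronic energies. Zero-point energy is not part of the electronic energies, and a hydrogen moves in this step. The zero is the starting form, in gas-phase electronic energy. We find a saddle point 17.4 kcal/mol above the start. The barrier starts from a single arrangement and conformer of the partners, and a lower one is not ruled out. For the barrier the forecast stood at 10.0 kcal/mol, 7.4 kcal/mol too low. The aromatic ring on C6 faces the ring ligand of Ru3, and the opposite arrangement was not computed. We carry the path on to its end. Counted from the start, the final form is 6.2 kcal/mol higher. The forecast of 4.0 kcal/mol for end minus start proved 2.2 kcal/mol too low. That leaves 11.2 kcal/mol for the reverse step.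

We now chalk in the bonds around H3 and H1. At the transition state the hydride lies nearer to carbon than to the metal but still bridges both, and the proton is on the move. At the transition state C6-H3 is 1.23 Å. For C6-H3 at the saddle point the guess stood at 1.50 Å, 0.27 Å too long. Ru3-H3 reads 1.95 Å in the transition structure. On Ru3-H3 at the saddle point the forecaster offered 1.72 Å, which is 0.23 Å too short. N1-H1 is 1.14 Å at the transition state, and O4-H1 is 1.38 Å at the saddle. The angle Ru3-H3-C6 is 148° in the transition state, and the angle N1-H1-O4 is 166° at the saddle.

Last, we tidy the board. No bond lengths are given for the start and the end, as too few were checked. The path runs through to the alcohol, and it is less sure that no ion pair, with the hydride alone moved, lies on the way behind a saddle point of its own. Just this step of the cycle was calculated.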